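`C#C/[CH:8]=[CH:6]/[C:3](=[O:4])[NH2:9]` is the one starting molecule of the first reaction; `[H]/[N:10]=[CH:7]\C` and `C[C:5](N)=[O:11]` are the two starting molecules of the second reaction.

The starting molecule of the first reaction is an open chain of five carbons that ends in a primary amide. A terminal alkyne is joined to C8. C8 is doubly bonded to C6 in the trans arrangement drawn. C6 carries the amide carbon C3, which holds the oxygen O4 through a double bond and the amino nitrogen N9 through a single bond. The whole change is drawn as `C#C/[CH:8]=[CH:6]/[C:3](=[O:4])[NH2:9]>>C#C[CH:8]([CH:6]=[C:3]=[O:4])[NH2:9]`. The amino group moves along the chain: N9-C8 forms and C3-N9 breaks, and N9 keeps its two hydrogens in both drawings. The carbon skeleton shifts its double bond in the same step: C6-C8 drops to a single bond and C3-C6 rises to a double bond. O4 is drawn doubly bonded to C3 on both sides of the arrow. The product `C#C[CH:8]([CH:6]=[C:3]=[O:4])[NH2:9]` is a ketene. C6, C3 and O4 are linked by two cumulated double bonds, and C8 is now a saturated carbon that bears the alkyne, the amino group, a hydrogen and the ketene end. The amide group is gone, an amine and a ketene stand in its place, and the alkyne is untouched. At the transition state four of the five labelled atoms form a ring, and C3-O4, a bond that changes only in its computed order, lies outside it.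

In the second reaction the molecule with N10 and C7 is an imine. C7 bears a methyl group and a hydrogen and is doubly bonded to N10, which bears a hydrogen. The other molecule is acetamide: C5 carries a methyl group, an amino group and, through a double bond, the oxygen O11. The change is drawn as `[H]/[N:10]=[CH:7]\C.C[C:5](N)=[O:11]>>C[C@@:5]1(N)[O:11][C@@H:7](C)[NH:10]1`. The two double bonds add across each other: C5-N10 forms and O11-C7 forms, while C5-O11 drops to a single bond and C7-N10 drops to a single bond. The product `C[C@@:5]1(N)[O:11][C@@H:7](C)[NH:10]1` is a four-membered ring in which the oxygen and the nitrogen each bridge the two carbons. C5 keeps its methyl and amino groups, C7 keeps its methyl group and its hydrogen, and N10 keeps its hydrogen. Both ring carbons are stereocentres, with the configuration drawn. At the transition state the reacting atoms form a ring of four atoms.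

Read off the drawings, the two reactions are alike in several points. Each starts from a primary amide, each makes a new carbon-nitrogen bond, and each passes through a ring of four atoms at the transition state. They also differ in several points. In the first reaction the amide nitrogen N9 leaves the carbonyl carbon C3, the oxygen O4 remains doubly bonded, and the product is an open chain. In the second reaction the amino group remains on C5, the carbonyl double bond to O11 becomes a single bond, and the product is a ring. The first reaction carries an alkyne and an alkene, the second an imine. On the count of molecules, the second reaction starts from two molecules, the first reaction from one; in neither is a hydrogen among the atoms whose bonds form or break.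

How high is each barrier, and what does it come to in each of the five kinds of energy? The first reaction's barriers are counted from the minimum at the reactant end of the path, the second's from the separated molecules; all stand at ωB97M-V/def2-TZVP on geometries from B3LYP-D3(BJ)/def2-SVP in the gas phase. Temperature 298.15 K; zero-point and thermal terms from the frequencies at B3LYP-D3(BJ)/def2-SVP. For the first reaction, in kcal/mol: 61.9 in electronic energy, 60.8 with zero-point energy, 60.2 as an enthalpy, 61.5 as a free energy (harmonic, 1 atm), 61.4 as a free energy (low modes after Grimme, 1 M). For the second reaction, in kcal/mol: 47.1 in electronic energy, 48.8 with zero-point energy, 47.6 as an enthalpy, 62.0 as a free energy (harmonic, 1 atm), 59.9 as a free energy (low modes after Grimme, 1 M).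

Side by side, from enthalpy to free energy (harmonic, 1 atm) the second reaction's barrier shifts by +14.4 kcal/mol and the first reaction's by +1.3 kcal/mol; 13.1 kcal/mol lies between the two steps, and the higher one is the second reaction's. Where do these two steps stand among other computed reactions with the same number of starting molecules? Against that background, the first reaction's step from enthalpy to free energy, +1.3 kcal/mol, lies between the first and the last tenth of the 6,951 computed reactions from one molecule: median +0.4 kcal/mol, first and last tenth -0.7 kcal/mol and +1.7 kcal/mol. In turn, the second reaction's step from enthalpy to free energy, +14.4 kcal/mol, lies above the last tenth of the 1,302 computed reactions from two molecules: median +12.4 kcal/mol, first and last tenth +10.4 kcal/mol and +14.0 kcal/mol. What does the change of standard state do to each barrier? Moving the standard state from 1 atm to 1 M lowers the free-energy barrier by 1.9 kcal/mol at 298.15 K (RT ln 24.46) where two molecules become one saddle point, as in the second reaction, and leaves it as it is where one species goes in, as in the first reaction. Across the whole series, in electronic energy the first reaction's barrier is the higher by 14.8 kcal/mol, in free energy (low modes after Grimme, 1 M) by 1.5 kcal/mol: the gap has shrunk by 13.3 kcal/mol. In the computed data, the step from enthalpy to free energy is the higher for the reaction from two molecules, as in 100 of 100 pairs of this kind. Where two molecules must meet, the saddle point has less freedom of motion than the separate molecules; the entropy lost, times the temperature, adds to the free-energy barrier.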